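Student: If I only see the ring sulfone `O=C([C@H:7]1[CH:4]=[CH:6][CH2:2][S:9]1(=O)=O)C(F)(F)F` and am told that it splits into `C=C/C=C/C(=O)C(F)(F)F` and `O=S=O`, how high a barrier and what kind of transition state do I get?

Tutor: Let us walk through what a forecaster said who had nothing but the drawn structures. The forecaster thought of a five-membered sulfone ring that would let its sulfur dioxide go in a single event. The forecaster reasoned that the trifluoroacetyl group on C7 could conjugate with C7 while the bond to sulfur stretches. It reasoned that this help should leave C7-S9 the more stretched of the two bonds to sulfur at the saddle point. The forecaster argued that the same help should bring the barrier below the one it assumed for a ring without the acyl group. It thought the departing fragment would be very stable, yet it expected the reaction energy to stay mildly uphill. From that the forecaster concluded that the transition state should sit midway between the two sides.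

Now read the drawn structures once more, using the labels in `O=C(C(F)(F)F)[C@H:7]1[CH:4]=[CH:6][CH2:2][S:9]1(=O)=O>>O=C(C(F)(F)F)/[CH:7]=[CH:4]/[CH:6]=[CH2:2].O=[S:9]=O`. S9 is bonded to C7 and to C2. C7 carries the trifluoroacetyl group, and C2 is a methylene end. C7-S9 breaks, and C2-S9 breaks. C7-C4 rises to a double bond, and so does C6-C2. The ring double bond C4-C6 drops to a single bond.

Geometry comes next. The optimised ring starts with C7-S9 measuring 1.89 Å at the reactant end of the path, and at the saddle point, where the trifluoroacetyl carbonyl group lies s-cis to the forming C7-C4 double bond, the calculation finds C7-S9 measuring 2.41 Å at the transition state. On this distance, the forecast of 2.55 Å for C7-S9 came out 0.14 Å too long, which counts as a hit. The other bond to sulfur begins as C2-S9 measuring 1.84 Å at the reactant end of the path and then stands as C2-S9 measuring 2.20 Å at the transition state. The forecast of 2.30 Å for C2-S9 came out 0.10 Å too long, which counts as a hit.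

To say how far the bonds have come we need a convention: charges are IAO charges and bond orders are Wiberg bond orders in the IAO basis, at B3LYP-D3(BJ)/def2-SVP. With it, C7-S9 has made 60% of its change in bond order at the transition state, and C2-S9 has made 45% of its change in bond order. Over both, on average the two breaking bonds stand at 53% of their change in bond order. The carbon chain shows C7-C4 with a bond order of 1.33, C6-C2 with a bond order of 1.32 and C4-C6 with a bond order of 1.54. As for the course of the change, along the path the bonds change in one stage. Regarding where the saddle point lies between the two sides, the blind forecast that the transition state would be central holds: the transition state is central.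

That leaves the energy, and here too a convention is needed: barriers are counted from the reactant at its lowest located minimum; unless something else is named they are given in electronic energy, in the gas phase, at ωB97M-V/def2-TZVP//B3LYP-D3(BJ)/def2-SVP. The two sides are separated by a reaction energy of 8.6 kcal/mol in electronic energy between the separate, relaxed molecules of the two sides at ωB97M-V/def2-TZVP//B3LYP-D3(BJ)/def2-SVP in the gas phase. For the climb itself the computed answer depends on the method: keeping the structures of the saddle point and of the minima on both sides as B3LYP-D3(BJ)/def2-SVP gave them, the barrier in electronic energy above the reactant at its lowest located minimum in the gas phase is 15.3 kcal/mol at B3LYP-D3(BJ)/def2-SVP, 17.2 kcal/mol at B3LYP-D3(BJ)/6-31G(d), 19.3 kcal/mol at B3LYP-D3(BJ)/def2-TZVP, 23.8 kcal/mol at M06-2X/6-311+G(d,p) and 29.1 kcal/mol at ωB97M-V/def2-TZVP. For the height, the blind forecast of 30.0 kcal/mol for the barrier in electronic energy above the reactant at its lowest located minimum at ωB97M-V/def2-TZVP//B3LYP-D3(BJ)/def2-SVP in the gas phase came out 0.9 kcal/mol too high, which counts as a hit.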